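How high is the barrier when the hydride on a cobalt carbonyl moves to a bound alkene? The drawing sets out the step: `[CoH:3]<-1(<-[C-]#[O+])(<-[C-:5]#[O+])(<-[C-]#[O+])<-[CH2:4]=[CH:2]1C[C@@H](Nc1cc(F)c(F)cc1F)c1ccc(F)cc1F>>[Co:3](<-[C-]#[O+])([CH2:4][CH2:2]C[C@H](c1c(cc(F)cc1)F)Nc1cc(c(cc1F)F)F)(<-[C-]#[O+])<-[C-:5]#[O+]`

The step is an insertion of an alkene into a cobalt-hydrogen bond that gives the linear alkyl. Co3 also carries the hydride H3 and holds the terminal alkene C2-C4 side-on, and C2 bears a chain that ends in a carbon holding a difluorophenyl ring and a trifluorophenylamino group. Both energies and geometries come from OrbMol v2, a neural network potential; OrbMol v2 imitates ωB97M-V/def2-TZVPD, and a small network taught at this level on similar steps corrected energies and geometries alike. The ligands of Co3 at the start include three carbon monoxide ligands. The alkene starts lined up with the bond from Co3 to H3. At the start C5 stands opposite H3 on Co3, and at the end it stands beside H3. C2-H3 forms, and Co3-H3 and Co3-C2 pass into an agostic contact. The drawing leaves it out, but at the end H3 and C2 are still held by Co3, an agostic contact.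

The forecaster was given the structures, the type of step, the method and a remark on the start, and no number. The forecaster reasoned that C5, a strong acceptor opposite H3, weakened the Co3-H3 bond and left the hydride mobile. It judged that the alkene, already in line with that bond, needed little rotation, and that the metal, drained of electrons by its carbonyls, held the alkene only moderately. It therefore expected a small barrier, with H3 moving through a tight arrangement with Co3, C2 and C4. It judged that the chain on C2 added only slight strain and that the distant fluorinated rings did little to the changing bonds. It reasoned that the step ran downhill, as a strong Co3-C4 bond and a new C2-H3 bond replaced the weaker metal-hydride and side-on alkene contacts, while a neighbouring carbon-hydrogen bond, the nitrogen or an aryl ring partly filled the vacant site of the unsaturated alkyl. It expected an early saddle point, with Co3-H3 stretched only a little and C2-H3 still long.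

Gas-phase electronic energy is meant, measured from the first minimum. The step passes a saddle point 1.8 kcal/mol above the start. The path was traced from a single initial conformer. For the barrier the forecast stood at 4.0 kcal/mol, 2.2 kcal/mol too high. The end lies 6.1 kcal/mol below the start. The step also carries a return barrier of 7.9 kcal/mol. On end minus start the forecaster said -8.0 kcal/mol, which is 1.9 kcal/mol too low. One barrier of the step, forward or back, lies near the method's error.

The lengths around the moving hydrogen come next. At the transition state C2-H3 is 1.66 Å, in the product form 1.17 Å. On C2-H3 at the transition state the forecaster said 1.70 Å, which is 0.04 Å too long. Co3-H3 runs from 1.48 Å through 1.49 Å at the transition state to 1.74 Å. On Co3-H3 at the transition state the forecaster offered 1.52 Å, which is 0.03 Å too long. Co3-C2 runs from 2.23 Å in the reactant form to 2.15 Å in the transition structure and to 2.23 Å in the product form. The alkene carbons and the carbonyl carbon C5 complete the picture. C2-C4 measures 1.39 Å at the transition state, against 1.36 Å in the reactant form and 1.50 Å in the product form. At the transition state Co3-C4 is 2.09 Å, in the product form 1.96 Å. In the reactant form Co3-C5 is 1.80 Å, at the transition state 1.78 Å, in the product form 1.78 Å. The angle C4-Co3-H3 measures 89° at the transition state, and the angle Co3-H3-C2 is 86° at the saddle point.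

The complex was computed as a singlet throughout. Zero-point energy is left out of the electronic energies, and a hydrogen moves in this step. One arrangement of the ligands was computed. No other reactive group of the molecule was examined. The remaining steps of the cycle were left out. The drawing fixed which carbon ends on cobalt, and the calculation did not choose it.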